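In `FC(F)C[C:6]#[CH:7].Cl[B:8](Cl)[Cl:4]>>FC(F)C/[C:6](=[CH:7]/[B:8](Cl)Cl)[Cl:4]`, the alkyne end C7 carries one hydrogen, its neighbour C6 carries a methylene group, and that methylene group leads on to a carbon bearing two fluorines and a hydrogen; B8 carries three chlorines, one of them labelled Cl4. The step drawn here, read from left to right, is a haloboration of an alkyne, boron and the halogen adding to one side over four centres. On the left stand two molecules: the terminal alkyne `[CH:7]#[C:6]CC(F)F`, whose C7-C6 is a triple bond, and boron trichloride `Cl[B:8](Cl)[Cl:4]`, whose boron has three bonds, all to chlorine. On the right stands one molecule, the alkene `FC(F)C/[C:6]([Cl:4])=[CH:7]/[B:8](Cl)Cl`. Two bonds are new on the product side: C7-B8 joins the alkyne end to boron, and C6-Cl4 joins the inner alkyne carbon to chlorine. One bond is gone, B8-Cl4, as Cl4 passes from boron to C6. C7-C6 is drawn as a double bond on this side. In the product, C6 carries Cl4 and the methylene group, C7 carries a hydrogen and B8, and B8 has two chlorines. Across the double bond, Cl4 and B8 stand on the same side, and the methylene group stands on the side of the hydrogen on C7.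

Only the level of the energy changes: the geometries are those of B3LYP-D3(BJ)/def2-SVP; all energies are electronic energies in the gas phase; each reaction energy is taken between the separate, relaxed molecules of the two sides. The reaction energy of this step is -23.1 kcal/mol at B3LYP-D3(BJ)/def2-SVP, -20.1 kcal/mol at B3LYP-D3(BJ)/def2-TZVP; the shift is +3.0 kcal/mol. Among the 62 steps counted for this class, the median shift is +3.1 kcal/mol and eight of ten fall between +2.4 kcal/mol and +4.0 kcal/mol; among those counted, this step lies inside that span. For a further step of this class, the estimate of the reaction energy at B3LYP-D3(BJ)/def2-TZVP is the value at B3LYP-D3(BJ)/def2-SVP plus 3.1 kcal/mol, usually to within 0.9 kcal/mol, that span's farthest reach from its median; that margin is on the change of level alone. Worked on this step, -23.1 kcal/mol plus 3.1 kcal/mol makes -20.0 kcal/mol, against -20.1 kcal/mol at B3LYP-D3(BJ)/def2-TZVP, a gap of 0.1 kcal/mol, inside the margin.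

How often such an estimate holds was counted on some computed cases of the class; for further cases it may hold less often.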